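Two bonds have to be made in `c1ccc([C:2]#[N+:3][S-:4])cc1.OC[C:5]#[CH:9]>>OC[c:5]1[s:4][n:3][c:2](-c2ccccc2)[cH:9]1`: C2-C9 and S4-C5, and the drawing marks none for breaking. As drawn, from left to right, this step is a 1,3-dipolar cycloaddition of a nitrile sulfide to an alkyne.

C2-N3 is a triple bond on the left of the arrow, and C9-C5 is a triple bond too; on the right, both stand inside the new ring. Take the nitrile sulfide first. A phenyl group hangs on C2, N3 carries a formal plus charge, and S4 carries a formal minus charge, with S4 bonded to N3 on both sides of the arrow. The alkyne has two different ends. C9 carries a hydrogen, and C5 carries the hydroxymethyl group, whose hydroxyl stays untouched in the drawing. The pairing in this drawing is easy to read: S4 goes to the carbon with the hydroxymethyl group, and C2 goes to the carbon with the hydrogen. C9 keeps its hydrogen. The product has a five-membered ring holding one sulfur, one nitrogen and three carbons, with the phenyl and hydroxymethyl groups as substituents on it. The charges drawn on the left are gone on the right.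

A synthetic chemist reading this wants two things: the height of the barrier and the place of the transition state along the way. Here the level is B3LYP-D3(BJ)/def2-SVP in the gas phase, energies are told in electronic energy and a barrier is measured from the complex of the two partners, save where something else is named. The bond orders are of Wiberg's kind, in the IAO basis.

How high is the barrier? The calculation gives a 14.8 kcal/mol barrier at B3LYP-D3(BJ)/def2-SVP in the gas phase, in electronic energy, above the complex of the two partners. Beside it stands a 15.8 kcal/mol barrier at ωB97M-V/def2-TZVP//B3LYP-D3(BJ)/def2-SVP in the gas phase, in electronic energy, above the complex of the two partners.

Where does the transition state lie? 22% of the stretch of the path in which the bonds change lies before the transition state. The two forming bonds have made 18% of their change in bond order at the transition state, on average: by that measure (under 40% early, over 60% late) it is early; where it lies on the way, in per cent of the stretch, is another measure. The path runs in one stage.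

Now look at C2 with C9 and S4 with C5: 25% of the way along the stretch of the path in which the bonds change, the electronic energy at B3LYP-D3(BJ)/def2-SVP in the gas phase lies 14.7 kcal/mol above the complex of the two partners; C2-C9 measures 2.22 Å (bond order 0.29), S4-C5 measures 2.76 Å (0.23).

Back to C2-C9 and S4-C5: 98% of the way along that stretch, the energy lies at -57.3 kcal/mol; C2-C9 measures 1.47 Å (bond order 1.17), S4-C5 measures 1.87 Å (1.08).

At 98% of that stretch the path is not yet at its end: the energy there lies 14.8 kcal/mol above the minimum at the product end of the path. For the step as a whole the calculation finds a -72.1 kcal/mol reaction energy at B3LYP-D3(BJ)/def2-SVP in the gas phase, in electronic energy, between the minima at the two ends of the path. On the same geometries the more reliable ωB97M-V/def2-TZVP gives this step a reaction energy of -80.5 kcal/mol.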